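`C[C:4](=O)[OH:7].N/[N:5]=[CH:1]/N`

The carbonyl carbon C4 of acetic acid bears a methyl group, a carbonyl oxygen and the hydroxyl oxygen O7, and in the partner molecule the doubly bonded pair C1 and N5 each carry an amino group, with one hydrogen as well on C1: `C[C:4](=O)[OH:7].N/[N:5]=[CH:1]/N>>C[C:4](=O)[N:5](N)[C@H:1](N)[OH:7]`. A carbon-nitrogen bond forms, a carbon-oxygen bond forms, a carbon-oxygen bond breaks and a carbon-nitrogen double bond becomes a single bond: this step and the other members of its class, steps that start from two molecules, taken from a public data set and computed anew, share this pattern of bonds. In the steps of one class the same bonds change and the same ones share an atom; the members have at most 10 non-hydrogen atoms.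

Acetic acid brings the electrophilic-looking pair of the step as drawn, C4 and O7, joined by a single bond. The other reactant is an open chain of four non-hydrogen atoms, three of them nitrogen, with C1 and N5 at its middle. C4-N5 forms between the carboxyl carbon and the nitrogen of the double bond. O7-C1 forms between the hydroxyl oxygen and the carbon of that double bond. C4-O7 breaks, and the hydroxyl group passes from C4 to C1. C1-N5 drops to a single bond. At the saddle point, C4, N5, C1 and O7 make up a ring of four atoms. In the product, N5 bears an acetyl group beside its amino group, and C1 is a stereocentre that bears the hydroxyl group O7, an amino group, a hydrogen and N5.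

Gas phase, electronic energies, barriers from the separated molecules; the geometries come from B3LYP-D3(BJ)/def2-SVP. Between B3LYP-D3(BJ)/def2-SVP and ωB97M-V/def2-TZVP this step's barrier moves by +2.3 kcal/mol: from 35.2 kcal/mol to 37.5 kcal/mol. In its class, 70 steps computed alike, the same change comes to +4.3 kcal/mol in the median and to between +2.3 kcal/mol and +7.9 kcal/mol in eight of ten: this step lies at the lower edge of that span. What carries over to a next step computed alike is the barrier at B3LYP-D3(BJ)/def2-SVP plus the class's median, with an allowance of 3.6 kcal/mol, as an estimate of the barrier at ωB97M-V/def2-TZVP: of the steps counted, eight of ten or more bear that out. This step's own barriers, 35.2 kcal/mol at B3LYP-D3(BJ)/def2-SVP and 37.5 kcal/mol at ωB97M-V/def2-TZVP, differ by 2.3 kcal/mol; with the median added the sum reads 39.5 kcal/mol and misses by 2.0 kcal/mol: within the allowance. The 70 steps counted include this step.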